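The bonds to be made and broken are set by the reaction as drawn, `C[C:1]#[CH:6].Cl[B:8](c1ccccc1)[Cl:2]>>C/[C:1](=[CH:6]/[B:8](Cl)c1ccccc1)[Cl:2]`: C6-B8 forms, C1-Cl2 forms and B8-Cl2 breaks. In `Cl[B:8]([Cl:2])c1ccccc1`, B8 carries a phenyl ring and two chlorines, of which Cl2 is one; the phenyl ring and the other chlorine stay on B8 through the step. In `[CH:6]#[C:1]C`, C1 carries the methyl group, C6 carries the terminal hydrogen, and C6-C1 is drawn as a triple bond. In the product that bond is drawn as a double bond, with the methyl group and Cl2 on C1 and the hydrogen and B8 on C6. The step drawn here, read from left to right, is a haloboration of an alkyne, boron and the halogen adding to one side over four centres.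

The saddle point and the minima on both sides were optimised at B3LYP-D3(BJ)/def2-SVP in the gas phase, and the other two levels discussed here, M06-2X/6-311+G(d,p) and ωB97X-D/def2-TZVP, are single points on those geometries. How high is the barrier of this step at each of the three levels? How far apart do the levels place it? And what reaction energy goes with each? This case concerns one saddle point and its minima, and it offers no verdict on which level is right.

Throughout, energies are given in electronic energy at B3LYP-D3(BJ)/def2-SVP in the gas phase and a barrier is counted from the separated molecules, unless something else is named. The shifts come before the barriers. For the first of the two single-point levels, from B3LYP-D3(BJ)/def2-SVP to M06-2X/6-311+G(d,p)//B3LYP-D3(BJ)/def2-SVP the barrier, counted from the separated molecules, rises by 4.6 kcal/mol; both barriers are in electronic energy in the gas phase. For the second, from B3LYP-D3(BJ)/def2-SVP to ωB97X-D/def2-TZVP//B3LYP-D3(BJ)/def2-SVP the barrier, counted from the separated molecules, rises by 4.8 kcal/mol; both barriers are in electronic energy in the gas phase.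

For the barriers themselves, one set of structures, the saddle point and the minima on both sides as optimised at B3LYP-D3(BJ)/def2-SVP, gives a barrier in electronic energy above the separated molecules in the gas phase of 13.5 kcal/mol at B3LYP-D3(BJ)/def2-SVP, 18.1 kcal/mol at M06-2X/6-311+G(d,p) and 18.3 kcal/mol at ωB97X-D/def2-TZVP.

The reaction energies take the same order of levels. On the way from the two reactants to `C/C(Cl)=C/B(Cl)c1ccccc1`, the calculation arrives at a -18.2 kcal/mol reaction energy at B3LYP-D3(BJ)/def2-SVP in the gas phase, in electronic energy, between the separate, relaxed molecules of the two sides. The first single-point level yields a -14.4 kcal/mol reaction energy at M06-2X/6-311+G(d,p)//B3LYP-D3(BJ)/def2-SVP in the gas phase, in electronic energy, between the separate, relaxed molecules of the two sides. The second yields a -16.1 kcal/mol reaction energy at ωB97X-D/def2-TZVP//B3LYP-D3(BJ)/def2-SVP in the gas phase, in electronic energy, between the separate, relaxed molecules of the two sides.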